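Student: What happens in this molecule when its open chain closes, and how high is the barrier for that step?

Tutor: Start with what the drawing puts on and next to the reacting atoms, here in the whole reaction: `C/[N:7]=[C:5](\C1CC1)[N-:3][N+:2]#[C:4]c1cccc(Cl)c1>>C[n:7]1[c:5](C2CC2)[n:3][n:2][c:4]1-c1cccc(Cl)c1`. As drawn, from left to right, this step is a ring closure of an N-imidoyl nitrile imine to a 4H-1,2,4-triazole.

At one end of the reactant stands C4, which carries a phenyl ring with a chlorine at its meta position and is joined by a triple bond to N2. At the other end stands N7, which carries a methyl group and is joined by a double bond to C5. The chain runs from C4 through N2 and N3 to C5 and on to N7. N2 is drawn with a positive charge and N3 with a negative charge, and a single bond joins them. Another single bond joins N3 to C5, and C5 also carries a cyclopropyl ring.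

The one bond that must form is C4-N7, and no bond breaks outright. As drawn, C4-N2 drops to a double bond, C5-N7 drops to a single bond, and N3-C5 rises to a double bond. The product `C[n:7]1[c:4](-c2cccc(Cl)c2)[n:2][n:3][c:5]1C1CC1` holds a new five-membered ring and bears no formal charges. In it, C4 bears N7, N2 and the chlorophenyl ring, while N7 bears C4, C5 and the methyl group.

Both barriers start from the reactant at its lowest located minimum; B3LYP-D3(BJ)/def2-SVP is the level of geometries, harmonic frequencies and energies alike; the gas is ideal, 1 atm, 298.15 K; in this class one molecule passes through the saddle point. Zero-point energy, thermal enthalpy and entropy all change on the way up; the first two changes, and minus the temperature times the third, make the electronic barrier a free energy of activation. A barrier of 4.7 kcal/mol in free energy stands beside this step's electronic barrier of 4.1 kcal/mol: the correction is +0.6 kcal/mol. Taken alone the entropy term amounts to +1.5 kcal/mol; with one molecule, translation is kept and rotation nearly so, and what changes is vibration. In the 65 steps counted for this class the median correction is +0.6 kcal/mol, four in five from 0.0 kcal/mol to +1.2 kcal/mol; this step's correction lies inside that range. The class's lesson for a further step: electronic barrier plus 0.6 kcal/mol for the barrier in free energy; a margin of 0.6 kcal/mol covered at least four in five counted steps. On this step the rule predicts 4.7 kcal/mol, the calculation finds 4.7 kcal/mol, 0.0 kcal/mol away, inside the margin.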